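When an aryl azide meets one double bond of a skipped diene, how evenly do the two new carbon-nitrogen bonds close, and what does the ring closure cost?

Start with the drawn structures. In what follows, partner A is `[N-:8]=[N+:1]=[N:3]c1ccc(C(F)(F)F)cc1`, which bears N1, N3 and N8, and partner B is `C=CC[CH:4]=[CH2:2]`, which bears C2 and C4. In partner A the three nitrogens stand in a row: N3 carries the aryl ring, which has a trifluoromethyl group opposite the azide, N1 is the central atom with the formal positive charge, and N8 is the free end with the formal negative charge. In partner B the reacting double bond joins C2, a methylene end, to C4, which carries the allyl rest. The other double bond of partner B is a bystander and appears unchanged in the product `C=CC[C@@H]1CN(c2ccc(C(F)(F)F)cc2)N=N1`.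

To reach that product, N3-C2 forms and N8-C4 forms. C2-C4 drops to a single bond, and so does N1-N3. The ring of the product holds three nitrogens and two carbons, and the same five atoms make up the ring at the transition state. The aryl-bearing nitrogen ends up on the methylene carbon, the free nitrogen on the substituted carbon.

That leaves several things open. How close have the two ends come at the saddle point? Does one end run away from the other? Which partner hands electrons to which?

On the distances, N8-C4 at the transition state, 2.14 Å, is shorter than N3-C2, 2.18 Å. For scale, the finished ring has an N3-C2 distance of 1.46 Å at the product end of the path and an N8-C4 distance of 1.49 Å.

How much bonding goes with those distances? A word on definitions: the bond orders are of Wiberg's kind, in the IAO basis and the charges are IAO charges, at B3LYP-D3(BJ)/def2-SVP. By that count, the bond order of N3-C2 at the transition state, 0.31, and that of N8-C4, 0.35, are about the same. The optimised saddle point also shows a synchronicity of 0.93 at the transition state, and the path has a single stage. The old bonds can be asked the same thing: the alkene is caught as C2-C4 with a bond order of 1.56 at the transition state, and on the azide side stands N8-N1 with a bond order of 2.09.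

Where between the two ends of the path does this lie? According to the bond orders, on average the two forming bonds stand at 34% of their change in bond order, and the transition state is early.

Now the direction of electron flow. Looking at the frontier orbitals, the gap from the HOMO of partner B to the LUMO of partner A at B3LYP-D3(BJ)/def2-SVP, 5.3 eV, is smaller than the gap from the HOMO of partner A to the LUMO of partner B at B3LYP-D3(BJ)/def2-SVP, 7.1 eV. At the saddle point itself, partner A has taken up 0.10 e of charge at the transition state.

Only the energies remain. For these, the level is B3LYP-D3(BJ)/def2-TZVP//B3LYP-D3(BJ)/def2-SVP in the gas phase and the energies are given in free energy (harmonic, 1 atm), unless something else is named; a barrier is counted from the separated molecules. The calculation gives a barrier of 28.6 kcal/mol in free energy (harmonic, 1 atm) above the separated molecules at B3LYP-D3(BJ)/def2-TZVP//B3LYP-D3(BJ)/def2-SVP in the gas phase. And where does the step end? The ring closure finishes with a reaction energy in free energy (harmonic, 1 atm) between the separate, relaxed molecules of the two sides at B3LYP-D3(BJ)/def2-TZVP//B3LYP-D3(BJ)/def2-SVP in the gas phase that comes to -7.7 kcal/mol. This step's reaction energy is better taken from ωB97M-V/def2-TZVP, which on the same geometries gives -16.6 kcal/mol in free energy.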